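Start with what the forecaster could see, and what it could not. It saw the structures, the bonds that change, the level and the medium; it saw no number of the calculation. You get the same view of the step: `O=c1n(c(=O)c(cn1C[CH:8][NH2:6])F)Cc1ccccc1C(=O)O.[CH:4](=[CH2:5])C#N>>c1(ccccc1Cn1c(=O)n(C[C@@H:8]([CH2:5][CH:4]C#N)[NH2:6])cc(F)c1=O)C(=O)O`.

The change drawn is an attack of a carbon radical on an alkene that carries an acceptor group.

What can you read off the drawing? On the left, C8 of the substrate carries one hydrogen, the amino nitrogen N6 and a methylene link to the ring. In the acrylonitrile, C5 is the terminal carbon and C4 bears the cyano group. On the right, C8-C5 is a new bond, C5-C4 has dropped to a single bond, and the radical centre sits on C4.

Now think as the forecaster did. What should the radical do to the alkene? The forecaster reasoned that the lone pair on N6 would raise the singly occupied orbital at C8 and make the radical strongly nucleophilic. It reasoned that the cyano group would lower the acceptor orbital of the alkene. The forecaster expected a polar match from these two effects, with some charge flowing from the radical to the alkene at the saddle point, and that flow should lower the barrier. Two effects should oppose this slightly: C8 would lose part of its amino stabilisation on pyramidalising, and the ring-bearing substituent would slightly reduce its nucleophilicity.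

How long should the forming bond be? The forecaster judged that trading a pi bond for a stronger sigma bond would make the step clearly exothermic. A strongly exothermic, polarity-matched addition should have an early transition state, and the forming bond should remain long there.

And the barrier? The forecaster reasoned that the partners would have to give up part of their attractive contacts at the saddle point, and that this would raise the barrier above the value from separated partners.

Now open the calculation. One convention before any energy: counting starts at the partners' complex, in gas-phase electronic energy. The coordinates and energies were computed with a neural network potential, OrbMol v2.

How high is the climb? The addition has an 11.7 kcal/mol barrier. The blind forecast of 6.0 kcal/mol for the barrier proved 5.7 kcal/mol too low. The barrier counts from one conformer and arrangement of the partners, and a lower one may exist.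

What about the overall energy change? The step comes with a reaction energy of -14.5 kcal/mol, between the minima at either end.

Turn to the geometry. The carbon-carbon bond of the acrylonitrile shows C5-C4 at 1.33 Å at the reactant end, C5-C4 measuring 1.36 Å at the saddle point and C5-C4 measuring 1.49 Å at the product end of the path. The bond to the amino nitrogen shows an N6-C8 separation of 1.38 Å at the path's reactant end, N6-C8 measuring 1.38 Å at the transition state and N6-C8 measuring 1.45 Å at the path's product end.

And the bond that forms? The computation gives C8-C5 at 1.55 Å in the path's last minimum and C8-C5 measuring 2.30 Å at the saddle. The guess of 2.35 Å for C8-C5 ended up 0.05 Å too long. The potential approximates ωB97M-V with def2-TZVPD.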